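`CC(C)[C@H:9]([CH:8]=[CH2:5])[N+:2](C)(C)[O-:1]>>CC(C)/[CH:9]=[CH:8]/[CH2:5][O:1][N:2](C)C`

`COC(OC)[C@H:9]([CH:8]=[CH2:5])[N+:2](C)(C)[O-:1]>>COC(OC)/[CH:9]=[CH:8]/[CH2:5][O:1][N:2](C)C`

The pair shown is made of two reactions of a single class: each time, from left to right as drawn, a [2,3]-Meisenheimer rearrangement of an allylic amine oxide.

Both reactions share one reacting framework, and a single group separates them. On the left-hand side of the isopropyl member and of the dimethoxymethyl member stands one molecule, in which C9 is a stereocentre bonded to N2 and to the vinyl group, with C8 attached to C9 and C5 as the methylene end. N2 carries two methyl groups and O1, with a positive formal charge on N2 and a negative formal charge on O1. The right-hand side is again one molecule, now without formal charges: an open chain runs from C9 through C8 and C5 to O1 and on to N2. C5-O1 forms, and C8-C9 rises to a double bond. C9-N2 breaks, and C5-C8 drops to a single bond. The changed group is the substituent on C9: an isopropyl group in the isopropyl member, a dimethoxymethyl group in the dimethoxymethyl member. On the left-hand side it stands directly on C9, an atom of the breaking bond. On the right-hand side it stands on C9 of the new double bond, and C5-O1 lies further off, beyond C8.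

Lower means more negative or less positive, and a lower member is named only where the two differ by more than 1.0 kcal/mol; either member's reaction energy is a difference between the reactant and the product, each at its lowest located minimum: right-hand side less left-hand side; structures are not part of the comparison: reactants and products are the gas-phase ones in both media; the reaction energies compared are electronic ones, from the single level B3LYP-D3(BJ)/def2-SVP.

The isopropyl member has a reaction energy of -17.4 kcal/mol in the gas phase, the dimethoxymethyl member one of -14.2 kcal/mol; the isopropyl member's reaction energy is the lower of the two, by 3.2 kcal/mol.

In a conductor-like polarizable continuum model of toluene the reaction energy of the isopropyl member is -14.1 kcal/mol and that of the dimethoxymethyl member -11.2 kcal/mol; the difference comes to 2.9 kcal/mol, and the lower value belongs to the isopropyl member.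

Run the dimethoxymethyl member's reaction forwards and the isopropyl member's backwards, on paper: the energy of that exchange is the dimethoxymethyl member's reaction energy less the isopropyl member's.

From the gas phase to the conductor-like model of toluene, +3.3 kcal/mol is the shift of the isopropyl member's reaction energy and +3.0 kcal/mol that of the dimethoxymethyl member's; the difference between the two changes by 0.3 kcal/mol, from +3.2 kcal/mol to +2.9 kcal/mol.

In this class, where 128 pairs of 81 reactions are counted, the median shift of a reaction energy is 3.6 kcal/mol in size, the median change of a difference 0.4 kcal/mol; eight in ten differences change by 0.7 kcal/mol or less; a lower member is named in the gas phase in 81 pairs; in the conductor-like model of toluene that member stays lower in 77, gives way in none, and the call is too close in 4; the pairs counted for the class include this pair.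

For one more pair from the class, the difference in the conductor-like model of toluene can be put equal to the one in the gas phase, a rule that is off by 0.7 kcal/mol or less eight times out of ten; the ranking is kept in 77 of 81 ranked pairs; one reaction energy alone shifts by 3.6 kcal/mol in the median, at least double the 0.4 kcal/mol of a difference; the counts compare one setting with the other and give no verdict on the continuum model.

This pair: a change of 0.3 kcal/mol in the difference, within the 0.7 kcal/mol that covers eight pairs in ten; the isopropyl member stays the lower member, in the gas phase and in the conductor-like model of toluene.

How often such an estimate holds was counted on some computed cases of the class; for further cases it may hold less often.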